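Two new bonds have to be made in `CC[C:3](C)=[N+:7]=[N-:6].COC(=O)[CH:5]=[CH2:4]>>CC[C@@:3]1(C)[N:7]=[N:6][C@@H:5](C(=O)OC)[CH2:4]1`: C3-C4 and N6-C5. Of the old bonds, C3-N7 drops to a single bond and C4-C5 drops to a single bond. No atom leaves either molecule. Take the left-hand molecule. C3 carries a methyl and an ethyl group and is double-bonded to N7, which bears the plus charge, while N6 at the end of the chain bears the minus charge. In the other molecule the methyl ester stands on C5, and C4 is the methylene end of the alkene. The new connections are plain from the labels: C3 pairs with the methylene end C4, and the terminal nitrogen N6 pairs with C5, the carbon with the ester. Read around the product and you meet C3, N7, N6, C5, C4 and then C3 again: a five-membered ring with the two nitrogens side by side. In the drawing N7 and N6 are doubly bonded on both sides of the arrow, and the plus and minus charges are gone from the product. C3 now carries methyl, ethyl, N7 and C4, and C5 carries hydrogen, the ester, N6 and C4, so the product as drawn has two stereocentres. C3-C4 and N6-C5 form in the same step. At the saddle point the reacting atoms form a ring of five atoms, and the ester carbonyl group is s-cis to the reacting C4-C5 double bond.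

Each number in a solvent rests on single points at the gas-phase geometries, in electronic energy at B3LYP-D3(BJ)/def2-SVP, and is set against the gas phase; the barrier is counted from the complex of the two partners; up to 0.5 kcal/mol counts as about the same. For this saddle point the calculation gives a barrier of 7.6 kcal/mol in the gas phase. The ester group on C5 keeps all its own bonds in this step. For acetonitrile, the conductor-like model lowers the barrier by 1.1 kcal/mol; SMD lowers it by 0.8 kcal/mol. The methyl and ethyl groups on C3 likewise stay as drawn. For toluene, the conductor-like model lowers the barrier by 0.5 kcal/mol; SMD lowers it by 0.1 kcal/mol: both count as about the same as in the gas phase. C4 keeps its two hydrogens and C5 keeps its one. Acetonitrile leaves the barrier 0.6 kcal/mol below where toluene leaves it, both in the conductor-like model. In the product N7 is bonded to C3 and N6, and N6 is bonded to N7 and C5. By charge is meant the IAO charge. The labelled atoms are C3, C4, C5, N6 and N7, that is the diazo carbon, its two nitrogens and the two alkene carbons as drawn: C3-C4 forms, N6-C5 forms, C3-N7 drops to a single bond, C4-C5 drops to a single bond, and N7-N6 stands double on both sides of the drawing. At the transition state the labelled atoms bear 0.11 e less charge, signs aside, than at the reactant end of the path. In every 100 steps computed alike whose labelled atoms bear over 0.10 e less charge, signs aside, at the transition state, acetonitrile in the conductor-like model lowers the barrier in 31, raises it in 33 and leaves it about the same in 36: this step belongs to the 31 with the lower barrier; in SMD acetonitrile lowers this step's barrier.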